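`O=[C:4]1[O:8][CH2:3][CH:6]=[CH:7][C@H:9]1C1CCC1`

Two bonds have to break: C9-C4 and C3-O8. The others change order. C9-C7 rises to a double bond. C6-C3 rises to a double bond. O8-C4 rises to a double bond. C7-C6 drops to a single bond. That is the whole list, and I keep it in front of me.

Now the structures. The reactant `O=[C:4]1[O:8][CH2:3][CH:6]=[CH:7][C@H:9]1C1CCC1` is a six-membered ring. Going round it, I pass the carbonyl carbon C4, the ring oxygen O8, the methylene carbon C3, the alkene carbons C6 and C7, and then C9, which carries a four-membered carbon ring. Cutting C9-C4 and C3-O8 splits the ring into two pieces of chain. C4 leaves with O8 and its carbonyl oxygen as carbon dioxide, `O=C=O`. The four carbons C3, C6, C7 and C9 stay behind as the diene `[CH2:3]=[CH:6]/[CH:7]=[CH:9]/C1CCC1`, with the four-membered ring still on C9.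

So I have one step and one saddle point. How high is it? And what does "how high" mean here? Which number do I quote, and which way does it move as I add each term? I fix my convention before I answer. What follows is electronic energy at ωB97M-V/def2-TZVP on geometries from B3LYP-D3(BJ)/def2-SVP in the gas phase wherever nothing else is named, with each barrier counted from the reactant at its lowest located minimum.

The calculation gives this step a barrier in electronic energy above the reactant at its lowest located minimum at ωB97M-V/def2-TZVP//B3LYP-D3(BJ)/def2-SVP in the gas phase that comes to 43.9 kcal/mol. That is my starting point, and I now go through the kinds of energy one at a time.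

The first term goes on now. With it, the step has a barrier in electronic energy with zero-point energy above the reactant at its lowest located minimum at ωB97M-V/def2-TZVP//B3LYP-D3(BJ)/def2-SVP in the gas phase that comes to 41.4 kcal/mol.

Enthalpy is my next stop. Here I find a barrier in enthalpy above the reactant at its lowest located minimum at ωB97M-V/def2-TZVP//B3LYP-D3(BJ)/def2-SVP in the gas phase that comes to 41.5 kcal/mol.

Then free energy, with every vibration treated as harmonic. The step now carries a barrier in free energy (harmonic, 1 atm) above the reactant at its lowest located minimum at ωB97M-V/def2-TZVP//B3LYP-D3(BJ)/def2-SVP in the gas phase that comes to 42.3 kcal/mol.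

The soft vibrations are the next thing to deal with. The treatment of low modes after Grimme places each vibration's entropy between that of a harmonic oscillator and that of a free rotor, nearer the rotor the softer the vibration, and it keeps zero-point energy and enthalpy harmonic. With that treatment, I get a barrier in free energy (low modes after Grimme, 1 atm) above the reactant at its lowest located minimum at ωB97M-V/def2-TZVP//B3LYP-D3(BJ)/def2-SVP in the gas phase that comes to 41.7 kcal/mol.

The standard state remains, and I take each treatment in turn. The harmonic one gives a barrier in free energy (harmonic, 1 M) above the reactant at its lowest located minimum at ωB97M-V/def2-TZVP//B3LYP-D3(BJ)/def2-SVP in the gas phase that comes to 42.3 kcal/mol. The treatment after Grimme gives a barrier in free energy (low modes after Grimme, 1 M) above the reactant at its lowest located minimum at ωB97M-V/def2-TZVP//B3LYP-D3(BJ)/def2-SVP in the gas phase that comes to 41.7 kcal/mol.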